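`C/C=[C:7](O)\[C:5]([OH:9])=[CH:3]/N`

Bonds to account for: C7-C3 to make and C5-C7 to break, in `C/C=[C:7](O)\[C:5]([OH:9])=[CH:3]/N>>[H]/[O+:9]=[C-:5]/[CH:3](N)/[C:7](O)=C\C`. The bonds that change in this step: a carbon-carbon bond forms, a carbon-carbon bond breaks, a carbon-oxygen single bond becomes a double bond and a carbon-carbon double bond becomes a single bond; the members of its class, steps that start from one molecule, drawn from a public data set and recomputed here, share this pattern. For the class it counts which bonds change and which of them share an atom, nothing else in the molecule; no member has more than 10 non-hydrogen atoms.

The reactant is an open-chain diene with five carbons in an unbranched row. One end of the row is a methyl group on an alkene carbon, and that carbon is double-bonded to C7. C7 bears a hydroxyl group and is joined to C5. C5 bears the hydroxyl oxygen O9 and is double-bonded to C3. C3 carries one hydrogen and an amino group, and it closes the row at the other end. The C7 unit, with its hydroxyl group and its alkene, passes from C5 to the neighbouring C3. At the saddle point C3, C5 and C7 form a three-membered ring, with O9 outside it. In the product C3 is a saturated carbon bearing hydrogen, the amino group, C5 and C7. C5-C3 drops to a single bond and C5-O9 rises to a double bond. C5 now has just those two neighbours and a formal minus charge, while O9 bears its hydrogen and a formal plus charge.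

On geometries from B3LYP-D3(BJ)/def2-SVP throughout: electronic energies in the gas phase, with barriers from the minimum at the reactant end of the path. This step's barrier is 59.8 kcal/mol at B3LYP-D3(BJ)/def2-SVP and 56.7 kcal/mol at ωB97M-V/def2-TZVP: it moves by -3.1 kcal/mol. That move has a median of -2.7 kcal/mol in its class (73 steps computed alike) and runs from -4.4 kcal/mol to -0.3 kcal/mol in eight of ten: this step lies inside that span. With the median of the class added, the barrier at B3LYP-D3(BJ)/def2-SVP met the one at ωB97M-V/def2-TZVP within 2.4 kcal/mol in eight of ten or more of the counted steps; the same sum and allowance serve for a next step computed alike. Taken as it is, this step's barrier at B3LYP-D3(BJ)/def2-SVP misses the one at ωB97M-V/def2-TZVP by 3.1 kcal/mol; the sum with the median, 57.1 kcal/mol, is 0.4 kcal/mol off, within the allowance. This step belongs to the 73 steps counted.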